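`COc1cc([C@H](O)[C:4](c2cccs2)=[O:1])cc(OC)c1OC.[RuH2:3]<-1<-2(<-[C-]#[O+])<-[NH:5](CC[P]1(C(C)C)C(C)C)CC[P]2(C(C)C)C(C)C`

Begin with what stays the same on both sides of the step: the sulfur ring, the carbon bearing its hydroxyl group, the aryl ring with its methoxy groups, and the second hydrogen on Ru3. Now look at the whole step:

`COc1cc([C@H](O)[C:4](c2cccs2)=[O:1])cc(OC)c1OC.[RuH2:3]<-1<-2(<-[C-]#[O+])<-[NH:5](CC[P]1(C(C)C)C(C)C)CC[P]2(C(C)C)C(C)C>>COc1cc([C@H](O)[C@H:4](c2cccs2)[O-:1])cc(OC)c1OC.[RuH+:3]<-1<-2(<-[P](CC[NH:5]1CC[P]2(C(C)C)C(C)C)(C(C)C)C(C)C)<-[C-]#[O+]`

What sits on the metal? The ligands on Ru3 at the start include carbon monoxide and an amine pincer with two diisopropylphosphino arms. As drawn, C4-H3 forms, and Ru3-H3 breaks. The drawing shows a hydride transfer from ruthenium to a carbonyl carbon, which gives an ion pair. Your acceptor is the ketone, with C4 bonded to O1 and standing beside the hydroxyl-bearing carbon. The coordinates and energies were produced by a neural network potential named OrbMol v2. At the start the two molecules make up one complex.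

The forecaster was given the structures, the type of step, the method and a remark on the start, and no number. The forecaster judged the metal hydride strongly hydridic, reasoning that H3 and the other hydride each weakened the other's bond to Ru3, while the phosphine arms and the amine donated strongly and the carbon monoxide withdrew too little to tame it. It rated the ketone a good acceptor, with the neighbouring hydroxyl-bearing carbon withdrawing electrons inductively and the sulfur ring offsetting that activation a little through donation and bulk. It took H5 as the decisive feature, reasoning that this amine hydrogen would bond to O1 as charge built there and, with the hydroxyl as a second contact, turn the separation of charge into a tight, hydrogen-bonded ion pair, and it expected a low barrier. It also reasoned that separating charge in the gas phase still cost energy and that the cationic fragment kept an open site the alkoxide had not filled, and it expected the final form to lie modestly above the starting form. From that mildly uphill course it expected a somewhat late top of the barrier, kept from extremes by the shallow surface, with C4-H3 still clearly longer than a finished bond and Ru3-H3 moderately stretched.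

Now turn to the calculation. OrbMol v2 imitates ωB97M-V/def2-TZVPD, and a small network trained at that level on similar steps corrected the electronic energies. What does the step cost? Gas-phase electronic energy is meant, counted from the starting form. You pay a climb of 10.7 kcal/mol to the saddle point. Just one starting conformer and arrangement of the partners was followed. The guess of 9.0 kcal/mol for the barrier proved 1.7 kcal/mol too low. Where does the step end? The end lies 2.3 kcal/mol above the start, and the guess for end minus start, 4.0 kcal/mol, came out 1.7 kcal/mol too high. The final form faces an activation barrier of 8.4 kcal/mol for the way back. Keep in mind that the electronic energies contain no zero-point energy, and a hydrogen moves in this step.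

Where is the moving hydrogen at the top of the barrier? C4-H3 is 1.76 Å at the top of the barrier, and the guess for C4-H3 at the saddle point, 1.50 Å, was 0.26 Å too short. Ru3-H3 stands at 1.77 Å at the top of the barrier, and the guess for Ru3-H3 in the transition structure, 1.85 Å, came out 0.08 Å too long. The angle Ru3-H3-C4 is 146° at the top of the barrier. What reaches O1? O1···H5 is 1.86 Å at the top of the barrier, and N5-H5 measures 1.03 Å at the top of the barrier. At the top of the barrier the angle N5-H5-O1 comes to 155°. O1-C4 is 1.24 Å at the top of the barrier. Does H5 travel? H5 stays on N5, and at the end it holds O1 in an ion pair, and its own move was not followed. Does H3 leave the metal entirely? At the end H3 still bridges to Ru3, although the drawing gives no bond. And the two ends of the step? No bond lengths are given for the start and the end, as too few were checked.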